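Question: how high is the barrier for the ring closure of `CC(C)(C)[CH:8]=[N+:2]=[N-:3]` with `N#C[C:6]#[C:7]C#N`, and what does that word mean when the method is changed?

Read the drawn structures. C8 of the diazo compound carries one hydrogen and a tert-butyl group and is joined to N2, which bears the formal positive charge; the terminal N3 bears the negative one. In the alkyne each of C6 and C7 carries a cyano group. C8-C6 forms and N3-C7 forms, which gives the five-membered ring of `CC(C)(C)[C@H]1N=NC(C#N)=C1C#N`, and the reacting atoms make a ring of five atoms at the saddle point.

The forecaster reasoned that the alkyl diazo compound would act as a strong donor and the dicyano alkyne as a strong acceptor. It reasoned that the tert-butyl group and the bending of the alkyne would add some cost, but that the electronic push should outweigh it. A low climb was therefore expected. For the reaction energy the forecaster argued that giving up a triple bond for two new single bonds should release much energy. It thought that the conjugation of the cyano groups with the new double bond would add to this, while the non-aromatic ring should limit the release.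

For the energies that follow, the level is ωB97M-V/def2-TZVP//B3LYP-D3(BJ)/def2-SVP in the gas phase and the energies are given in electronic energy, unless something else is named; a barrier is counted from the separated molecules. In this convention the saddle point stands at a 4.0 kcal/mol barrier in electronic energy above the separated molecules at ωB97M-V/def2-TZVP//B3LYP-D3(BJ)/def2-SVP in the gas phase. On the height of the climb, the blind forecast of 7.0 kcal/mol for the barrier in electronic energy above the separated molecules at ωB97M-V/def2-TZVP//B3LYP-D3(BJ)/def2-SVP in the gas phase was 3.0 kcal/mol too high. The product side lies at a reaction energy of -61.4 kcal/mol in electronic energy between the separate, relaxed molecules of the two sides at ωB97M-V/def2-TZVP//B3LYP-D3(BJ)/def2-SVP in the gas phase. The blind forecast of -52.0 kcal/mol for the reaction energy in electronic energy between the separate, relaxed molecules of the two sides at ωB97M-V/def2-TZVP//B3LYP-D3(BJ)/def2-SVP in the gas phase was 9.4 kcal/mol too high.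

Now the same geometries with other methods: with the saddle point and the minima on both sides kept as optimised at B3LYP-D3(BJ)/def2-SVP, the barrier in electronic energy above the separated molecules in the gas phase comes to 1.8 kcal/mol at B3LYP-D3(BJ)/def2-SVP, 4.3 kcal/mol at ωB97X-D/6-311+G(d,p), 4.0 kcal/mol at ωB97X-D/def2-SVP and 4.0 kcal/mol at ωB97M-V/def2-TZVP. Taking the shifts one at a time, set against B3LYP-D3(BJ)/def2-SVP, ωB97X-D/6-311+G(d,p)//B3LYP-D3(BJ)/def2-SVP raises the barrier, counted from the separated molecules, by 2.5 kcal/mol, both in electronic energy in the gas phase. With the second of these methods, set against B3LYP-D3(BJ)/def2-SVP, ωB97X-D/def2-SVP//B3LYP-D3(BJ)/def2-SVP raises the barrier, counted from the separated molecules, by 2.2 kcal/mol, both in electronic energy in the gas phase.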